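Of the two new bonds in this reaction, which one moves first, and what does the whole step cost? Here is the reaction as drawn: `Clc1ccc([CH:6]=[N+:7]=[N-:2])cc1.C/[CH:3]=[CH:8]\C=O>>C[C@@H:3]1[C@H:6](c2ccc(Cl)cc2)[N:7]=[N:2][C@@H:8]1C=O`. As drawn, from left to right, this step is a 1,3-dipolar cycloaddition of a diazo compound to an alkene. Partner A is `[N-:2]=[N+:7]=[CH:6]c1ccc(Cl)cc1`, which bears N2, C6 and N7, and partner B is `C/[CH:3]=[CH:8]\C=O`, which bears C3 and C8.

Now read the labels with me. C6 carries the chlorophenyl ring and one hydrogen, and it is bonded to N7, the middle nitrogen; N2 is the terminal nitrogen. On the other side, C3 carries a methyl group and C8 carries the aldehyde group. Which bonds have to form? Two: C6-C3 and N2-C8. Those two bonds close a ring of five atoms. And the old bonds? C6-N7 drops to a single bond, and so does C3-C8. That leaves you three questions: do the two new bonds grow in step, which partner gives electrons, and what does bending each partner cost?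

Go to the saddle point, then. The optimised structure has lengths of 2.13 Å for C6-C3 and 2.37 Å for N2-C8 at the transition state. The finished ring has a C6-C3 distance of 1.56 Å at the product end of the path and an N2-C8 distance of 1.49 Å. How far has each bond come? Note that the charges are IAO charges and the bond orders are of Wiberg's kind, in the IAO basis, at B3LYP-D3(BJ)/def2-SVP. The bond order of C6-C3 at the transition state, 0.42, is larger than that of N2-C8, 0.24. C6-C3 has covered 44% of the way to its product bond order at the transition state, and N2-C8 has covered 24% of the way to its product bond order. Along the path C6-C3 changes before N2-C8. The path runs in one stage, and the transition state is early.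

Who gives electrons? Partner A has given up 0.17 e of charge at the transition state, and partner B has taken up 0.17 e of charge at the transition state. The frontier orbitals tell you the same direction: the gap from the HOMO of partner A to the LUMO of partner B at B3LYP-D3(BJ)/def2-SVP, 3.8 eV, is smaller than the gap from the HOMO of partner B to the LUMO of partner A at B3LYP-D3(BJ)/def2-SVP, 5.1 eV.

Now we turn to energies. The level is ωB97X-D/def2-TZVP//B3LYP-D3(BJ)/def2-SVP in the gas phase, the energies are given in electronic energy and a barrier is counted from the complex of the two partners, unless something else is named. What does the bending cost? The electronic distortion energy of partner B at B3LYP-D3(BJ)/def2-SVP in the gas phase, 11.2 kcal/mol, is smaller than that of partner A, 19.3 kcal/mol. And how high is the climb? The calculation gives a barrier of 18.6 kcal/mol at ωB97X-D/def2-TZVP//B3LYP-D3(BJ)/def2-SVP in the gas phase, in electronic energy, above the complex of the two partners. Where does the step end? It ends with a reaction energy of -21.2 kcal/mol at ωB97X-D/def2-TZVP//B3LYP-D3(BJ)/def2-SVP in the gas phase, in electronic energy, between the minima at the two ends of the path.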